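`COC[C:2](COC)=[S+:5][O-:3].C[C:1]#[C:6]Br`

Two new bonds have to be made, C2-C6 and O3-C1, and the reaction as drawn is `COC[C:2](COC)=[S+:5][O-:3].C[C:1]#[C:6]Br>>COC[C:2]1(COC)[S:5][O:3][C:1](C)=[C:6]1Br`. As drawn, from left to right, this step is a 1,3-dipolar cycloaddition of a sulfine (a thiocarbonyl oxide) to an alkyne. In the sulfine, C2 carries two methoxymethyl arms and a double bond to S5, and S5 in turn carries O3; the formal plus charge stands on S5 and the formal minus charge on O3. The alkyne has a methyl group on C1 and a bromine on C6, with a triple bond joining those two carbons. O3, the negatively charged end of the sulfine, bonds to the methyl-bearing carbon C1, and C2 bonds to the bromine-bearing carbon C6. No bond breaks outright as drawn: C2-S5 drops to a single bond, and C6-C1 becomes a double bond. The product is a neutral five-membered ring made of C2, S5, O3, C1 and C6. In it, C2 has four single bonds: to S5, to C6 and to its two arms.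

The zero of every barrier is the separated molecules; no structure was relaxed in a solvent model: each such model acts on the gas-phase geometries as they are; all barriers rest on electronic energies from B3LYP-D3(BJ)/def2-SVP. This step's barrier stands at 7.8 kcal/mol in the gas phase and at 9.8 kcal/mol in a conductor-like polarizable continuum model of toluene, and the shift is +2.0 kcal/mol. In the class as counted, 695 steps, this change of medium moves the barrier by +1.7 kcal/mol in the median; +0.9 kcal/mol to +2.3 kcal/mol covers eight of ten steps; this step, itself counted, lies within that span. As for a further step of this class, add 1.7 kcal/mol to the value in the gas phase, and the result estimates that step's barrier in the conductor-like model of toluene, plus or minus 0.8 kcal/mol, the farthest that the span runs from its median; the margin is on the shift alone, not on how true the continuum model is. Carried out on this step, the rule gives 7.8 kcal/mol plus 1.7 kcal/mol, that is 9.5 kcal/mol; computed in the conductor-like model of toluene, the barrier is 9.8 kcal/mol; the gap, 0.3 kcal/mol, lies inside the margin; with nothing added the gap would be 2.0 kcal/mol. Oxidised sulfur needs a larger basis than def2-SVP. B3LYP-D3(BJ)/def2-SVP puts this step's gas-phase barrier too low: on the same geometries ωB97M-V/def2-TZVP gives 18.5 kcal/mol.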